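`FC(F)(F)[C:6]#[N+:1][S-:3].CC[C:8](C1CC1)=[O:9]`

Two bonds have to be made, C6-O9 and S3-C8, and the multiple bonds C6-N1 and O9-C8 have to be opened by one unit each, in the reaction `FC(F)(F)[C:6]#[N+:1][S-:3].CC[C:8](C1CC1)=[O:9]>>CC[C@:8]1(C2CC2)[S:3][N:1]=[C:6](C(F)(F)F)[O:9]1`. The step drawn here, read from left to right, is a 1,3-dipolar cycloaddition of a nitrile sulfide to a carbonyl group. The nitrile sulfide `FC(F)(F)[C:6]#[N+:1][S-:3]` offers a chain of three reacting atoms, C6, N1 and S3. C6 carries a trifluoromethyl group and is joined to N1 by a triple bond. N1 bears a formal positive charge and holds S3 by a single bond. S3 is bonded to N1 alone and bears a formal negative charge. The carbonyl partner `CC[C:8](=[O:9])C1CC1` is a ketone in which C8 is doubly bonded to O9 and carries an ethyl group and a cyclopropyl group. The cyclopropyl group is a three-membered ring of carbon atoms, and it is drawn unchanged on both sides of the reaction, as are the ethyl group and the trifluoromethyl group. None of the atoms C6, N1, S3, C8 and O9 bears a hydrogen, and no atom leaves either molecule. The labels pair the ends of the chain with the ends of the carbonyl group: S3 goes to the carbonyl carbon C8, and C6 goes to the carbonyl oxygen O9. C6-N1 becomes a double bond, and O9-C8 drops to a single bond. The product `CC[C@@:8]1(C2CC2)[O:9][C:6](C(F)(F)F)=[N:1][S:3]1` contains a new five-membered ring of S3, N1, C6, O9 and C8 and carries no formal charges. C6 now bears O9 beside its trifluoromethyl group, and C8 has become a stereocentre with four different substituents: sulfur, oxygen, ethyl and cyclopropyl. In this class two molecules meet at the saddle point; level, geometries and harmonic frequencies: B3LYP-D3(BJ)/def2-SVP, gas phase; both barriers count from the separated molecules. The energy that vibrations keep at absolute zero, the zero-point energy, differs between starting point and saddle point: that difference is added. 3.7 kcal/mol in electronic energy, 4.7 kcal/mol with zero-point energy: a correction of +1.0 kcal/mol. 42 reactions counted for the class: a median correction of +1.2 kcal/mol, four in five between +0.9 kcal/mol and +1.8 kcal/mol. Adding 1.2 kcal/mol to the electronic barrier of each of these reactions gave the one with zero-point energy to within 0.6 kcal/mol in at least four cases in five: the margin to keep. Here: 4.9 kcal/mol by the sum, 4.7 kcal/mol by the calculation: 0.2 kcal/mol apart, inside the margin.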